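Which bonds change when this beta-lactam comes apart, and how high is the barrier of that step?

Start from the drawing: `C[C:5]1(C)[CH2:6][N:7](c2cccc(Cl)c2)[C:3]1=O>>C[C:5](C)=[CH2:6].O=[C:3]=[N:7]c1cccc(Cl)c1`. The step drawn here, read from left to right, is a [2+2] cycloreversion of a beta-lactam to an alkene and an isocyanate.

Now look at what sits on the reacting atoms. C5 is a quaternary carbon bearing two methyl groups, and its neighbour C6 is a methylene carbon. N7 carries a phenyl ring with a chlorine meta to the nitrogen. C3 is the carbonyl carbon, and its oxygen stands outside the ring. The ring of the reactant has four members, C5, C6, N7 and C3, joined in that order, with C3 bonded back to C5. Two of its bonds break: C5-C3, between the quaternary carbon and the carbonyl carbon, and C6-N7, between the methylene carbon and the nitrogen. Each of the other two ring bonds, C5-C6 and N7-C3, rises to a double bond. What is new in the alkene is that double bond between C5 and C6, with two methyl groups on C5 and two hydrogens on C6. What is new in the isocyanate is C3 with two double bonds, one to N7 and one to its oxygen, while N7 now bears just C3 and the chlorophenyl ring.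

The two barriers are taken from the reactant at its lowest located minimum; one level serves throughout, B3LYP-D3(BJ)/def2-SVP, for geometries and harmonic frequencies too; free energies are for an ideal gas at 1 atm, 298.15 K; in this class one molecule passes through the saddle point. From electronic to Gibbs free energy a barrier adds three changes: zero-point energy, thermal enthalpy, and entropy times minus the temperature. In electronic energy the barrier is 57.5 kcal/mol, in free energy 53.2 kcal/mol: this step's correction comes to -4.3 kcal/mol. The entropy term alone comes to -1.6 kcal/mol: a single molecule keeps its translation and nearly all its rotation on the way to the saddle point. Four in five of 46 counted steps of the class show a correction from -4.8 kcal/mol to -2.3 kcal/mol, median -3.9 kcal/mol; this step's correction lies inside that range. Once 3.9 kcal/mol was taken off, the electronic barrier came within the margin, 1.6 kcal/mol, of the barrier in free energy in at least four of five counted steps; estimate a further step likewise. Here: 53.6 kcal/mol with the median correction, 53.2 kcal/mol by the calculation: 0.4 kcal/mol apart, inside the margin.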